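Notes on this step, for later. The forecaster had the structures, the bonds that change, the level, the medium and the question, and it had none of the calculation's numbers. Here is what it was looking at: `COC(=O)C[N+:3](=[CH2:8])[O-:5].C1C[CH:1]=[CH:6]O1>>COC(=O)C[N:3]1[CH2:8][C@@H:6]2OCC[C@@H:1]2[O:5]1`. As drawn, from left to right, this step is a 1,3-dipolar cycloaddition of a nitrone to an alkene. Partner A is `[CH2:8]=[N+:3]([O-:5])CC(=O)OC`, which bears N3, O5 and C8, and partner B is `[CH:1]1=[CH:6]OCC1`, which bears C1 and C6.

Reading the drawing: N3 carries the ester-bearing chain, and C8 is the methylene end of partner A. Partner B is a five-membered ring in which C6 carries the ring oxygen and C1 is joined to a ring methylene. Two bonds form, C8-C6 and O5-C1, and a new five-membered ring closes through N3, sharing C6 and C1 with the ring of partner B. C8-N3 and C6-C1 each drop to a single bond.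

The forecaster reasoned that the ring oxygen made C1 the nucleophilic carbon and left C6 able to carry positive charge. The forecaster argued that C8 would prefer C1, so the pairing as drawn should be the less natural one. The forecaster expected this mismatch to raise the barrier somewhat; it reasoned that the open methylene end and a good alkene partner would hold the barrier in check. The forecaster expected O5-C1 to be the shorter forming bond, since the ring oxygen should steady the positive character at C6. Both forming bonds should still be long and the two double bonds should be only partly stretched. The forecaster concluded that the transition state would be central.

Now to the calculation. It locates an exo saddle point with a single imaginary frequency of 445i cm-1. The path runs in one stage.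

Energies next. What follows is electronic energy at PBE0-D3(BJ)/def2-TZVP on geometries from B3LYP-D3(BJ)/def2-SVP in the gas phase, with each barrier counted from the complex of the two partners, wherever nothing else is named. Across the whole step the calculation arrives at a reaction energy that comes to -31.9 kcal/mol between the minima at the two ends of the path, in electronic energy at PBE0-D3(BJ)/def2-TZVP//B3LYP-D3(BJ)/def2-SVP in the gas phase. For the climb to the saddle point, on the geometries optimised at B3LYP-D3(BJ)/def2-SVP, the saddle point's and those of the minima on both sides, the barrier in electronic energy above the complex of the two partners in the gas phase comes to 15.3 kcal/mol at B3LYP-D3(BJ)/def2-SVP, 17.9 kcal/mol at M06-2X/6-311+G(d,p), 18.9 kcal/mol at ωB97X-D/6-311+G(d,p), 20.0 kcal/mol at ωB97X-D/def2-TZVP and 15.3 kcal/mol at PBE0-D3(BJ)/def2-TZVP. The blind forecast of 15.5 kcal/mol for the barrier in electronic energy above the complex of the two partners at PBE0-D3(BJ)/def2-TZVP//B3LYP-D3(BJ)/def2-SVP in the gas phase turned out 0.2 kcal/mol too high, which counts as a hit.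

What goes into reaching that shape? The electronic distortion energy of partner B at B3LYP-D3(BJ)/def2-SVP in the gas phase, 7.7 kcal/mol, is smaller than that of partner A, 15.7 kcal/mol. Against that cost stands an electronic interaction energy of -17.5 kcal/mol between the two distorted partners at the transition state at B3LYP-D3(BJ)/def2-SVP in the gas phase. On the orbital side, the gap from the HOMO of partner A to the LUMO of partner B at B3LYP-D3(BJ)/def2-SVP, 6.9 eV, is larger than the gap from the HOMO of partner B to the LUMO of partner A at B3LYP-D3(BJ)/def2-SVP, 5.1 eV.

Then the geometry. The optimised saddle point has C8-C6 at 2.17 Å at the transition state. The forecast of 2.22 Å for C8-C6 turned out 0.05 Å too long, which counts as a hit. The other forming bond comes in with O5-C1 at 2.15 Å, and the forecast of 2.10 Å for O5-C1 turned out 0.05 Å too short, which counts as a hit. For scale, the optimised product has C8-C6 at 1.55 Å at the product end of the path and O5-C1 at 1.44 Å.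

Last question: how far along is the saddle point? The bond orders are of Wiberg's kind, in the IAO basis, at B3LYP-D3(BJ)/def2-SVP. The forming bonds show a bond order of 0.38 for C8-C6 at the transition state and a bond order of 0.32 for O5-C1. Among the bonds already present in the reactants, the saddle point shows a bond order of 1.34 for C8-N3, a bond order of 1.47 for C6-C1 and a bond order of 1.21 for N3-O5. C8-C6 stands at 40% of its change in bond order, and O5-C1 stands at 34% of its change in bond order. The two forming bonds have made 37% of their change in bond order on average. The blind forecast that the transition state would be central does not hold: this is an early transition state.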